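`O=c1o[cH:6][cH:5][cH:8][cH:4]1.Cc1ccc([CH:9]=[CH2:2])cc1>>Cc1ccc([C@H:9]2[C@@H:4]3C(=O)O[C@@H:6]([CH:5]=[CH:8]3)[CH2:2]2)cc1`

`O=c1o[cH:6][cH:5][cH:8][cH:4]1.CN(C)C(=O)[CH:9]=[CH2:2]>>CN(C)C(=O)[C@H:9]1[C@@H:4]2C(=O)O[C@@H:6]([CH:5]=[CH:8]2)[CH2:2]1`

As drawn, from left to right, either reaction is a Diels-Alder reaction of a 2-pyrone with an alkene.

One thing changes between the two structures: the group on C9. In the 4-methylphenyl member that group is a benzene ring, bound to C9 through one ring carbon, with a methyl group para to that point of attachment. In the dimethylcarbamoyl member it is an amide group: its carbonyl carbon sits on C9 and also carries the carbonyl oxygen and a nitrogen with two methyl groups. Note for later: this group sits directly on a reacting atom. The rest of the alkene is shared, with C9 doubly bound to the terminal methylene carbon C2.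

The partner is the same pyrone in both members, a six-membered ring of five carbons and one oxygen, with a carbonyl group on the ring carbon next to that oxygen. Going round from the carbonyl carbon, the ring runs C4, C8, C5, C6, then the ring oxygen. The diene ends are C4 and C6.

Two bonds form in each reaction, C4-C9 and C6-C2, and none breaks. C9-C2 drops to a single bond, C4-C8 and C5-C6 each drop to a single bond, and C8-C5 rises to a double bond.

Each product is a bridged bicyclic lactone with bridgeheads C4 and C6. One bridge is the carbonyl carbon plus the ring oxygen, one is C8 and C5, and one is C9 and C2, with the varied group still on C9.

Which barrier is the lower is said only for gaps over 1.0 kcal/mol; both members' barriers are counted from the separated molecules; the geometries come from the gas phase for both media; electronic energy and the level B3LYP-D3(BJ)/def2-SVP hold for every barrier here.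

The 4-methylphenyl member comes to a barrier of 13.3 kcal/mol in the gas phase, the dimethylcarbamoyl member to one of 9.5 kcal/mol; the gap is 3.8 kcal/mol, and the lower barrier is the dimethylcarbamoyl member's.

The barriers in a conductor-like polarizable continuum model of acetonitrile are 13.3 kcal/mol for the 4-methylphenyl member and 11.2 kcal/mol for the dimethylcarbamoyl member: the two lie 2.1 kcal/mol apart, and the dimethylcarbamoyl member has the lower barrier.

Between the gas phase and the conductor-like model of acetonitrile the two barriers move by 0.0 kcal/mol (the 4-methylphenyl member) and +1.7 kcal/mol (the dimethylcarbamoyl member); the gap, the dimethylcarbamoyl member's barrier less the 4-methylphenyl member's, goes from -3.8 kcal/mol to -2.1 kcal/mol: a move of 1.7 kcal/mol.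

Taking the counted pairs of the class together, 178 pairs of 125 reactions, the sizes of the moves have these medians: 0.6 kcal/mol for a barrier, 0.7 kcal/mol for a gap; for eight of ten gaps the move is 1.2 kcal/mol or less; of the 128 pairs whose gap is called in the gas phase, the order is kept in the conductor-like model of acetonitrile by 111, turned round by none and too close to call for 17; this pair is one of those counted.

Turning to a further pair of the class, take the gap in the gas phase as the estimate of the gap in the conductor-like model of acetonitrile, usually to within 1.2 kcal/mol; the barriers themselves move no further in this class: 0.6 kcal/mol in the median against 0.7 kcal/mol; none of these numbers says how accurate the continuum model is.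

This pair's own move of the gap, 1.7 kcal/mol, lies beyond the 1.2 kcal/mol of eight in ten; the order of the two holds, with the dimethylcarbamoyl member the lower in the gas phase as in the conductor-like model of acetonitrile.

How often such an estimate holds was counted on some computed cases of the class; for further cases it may hold less often.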